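`[CH2:9]=[NH+:6][CH2-:2].CC(=O)N[C:4](C)=[CH2:8]`

Two new bonds have to be made, C9-C8 and C2-C4, and the step as drawn is `[CH2:9]=[NH+:6][CH2-:2].CC(=O)N[C:4](C)=[CH2:8]>>CC(=O)N[C@:4]1(C)[CH2:2][NH:6][CH2:9][CH2:8]1`. Nothing on the drawing breaks outright: C9-N6 drops to a single bond and C8-C4 drops to a single bond. As drawn, from left to right, this step is a 1,3-dipolar cycloaddition of an azomethine ylide to an alkene.

Reading the drawing the way a chemist who wants this ring reads it, C2 and C9 are the two carbon ends of `[CH2:9]=[NH+:6][CH2-:2]`, with N6 between them, and C8 is the methylene end of `[CH2:8]=[C:4](C)NC(C)=O`. C4 carries a methyl group and the amide nitrogen. C2 bonds to C4 and C9 bonds to C8, so a five-membered ring closes through C4, C2, N6, C9 and C8. The formal charges on N6 and C2 are gone in the product, where N6 is a neutral ring nitrogen with its hydrogen. C4 ends up as a ring carbon bearing both the methyl group and the amide nitrogen.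

The saddle point and the minima on both sides were optimised at B3LYP-D3(BJ)/def2-SVP. In that optimised saddle point the reacting atoms form a ring of five atoms, and its shape is endo, with methyl as the reference group. Every other level here is a single point on those structures. For anyone planning this ring, two questions are open. How high is the barrier to closing it, and how far does that number shift from one level to the next?

Unless the sentence names something else, read every energy as electronic energy at B3LYP-D3(BJ)/def2-SVP in the gas phase and every barrier as measured from the complex of the two partners.

Take the shifts now, one level at a time, each counted from the level of the optimisation. From B3LYP-D3(BJ)/def2-SVP to M06-2X/6-311+G(d,p)//B3LYP-D3(BJ)/def2-SVP the barrier, counted from the complex of the two partners, falls by 3.3 kcal/mol; both barriers are in electronic energy in the gas phase. The next single point has its own shift: from B3LYP-D3(BJ)/def2-SVP to M06-2X/def2-TZVP//B3LYP-D3(BJ)/def2-SVP the barrier, counted from the complex of the two partners, falls by 2.1 kcal/mol; both barriers are in electronic energy in the gas phase. And for the third single point, from B3LYP-D3(BJ)/def2-SVP to ωB97M-V/def2-TZVP//B3LYP-D3(BJ)/def2-SVP the barrier, counted from the complex of the two partners, falls by 1.2 kcal/mol; both barriers are in electronic energy in the gas phase.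

Now the barriers themselves, in the same order. Begin with the optimisation's own number, a barrier that comes to 11.6 kcal/mol in electronic energy above the complex of the two partners at B3LYP-D3(BJ)/def2-SVP in the gas phase. The first single point gives a barrier that comes to 8.3 kcal/mol in electronic energy above the complex of the two partners at M06-2X/6-311+G(d,p)//B3LYP-D3(BJ)/def2-SVP in the gas phase. Next in line is a barrier that comes to 9.5 kcal/mol in electronic energy above the complex of the two partners at M06-2X/def2-TZVP//B3LYP-D3(BJ)/def2-SVP in the gas phase. The third single point gives a barrier that comes to 10.4 kcal/mol in electronic energy above the complex of the two partners at ωB97M-V/def2-TZVP//B3LYP-D3(BJ)/def2-SVP in the gas phase.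

Now the other end of the path, the ring of the product, taken through the same levels. The optimisation's own number there is a reaction energy that comes to -50.8 kcal/mol in electronic energy between the minima at the two ends of the path at B3LYP-D3(BJ)/def2-SVP in the gas phase. The first single point gives a reaction energy that comes to -62.0 kcal/mol in electronic energy between the minima at the two ends of the path at M06-2X/6-311+G(d,p)//B3LYP-D3(BJ)/def2-SVP in the gas phase. Next in line stands a reaction energy that comes to -59.5 kcal/mol in electronic energy between the minima at the two ends of the path at M06-2X/def2-TZVP//B3LYP-D3(BJ)/def2-SVP in the gas phase. The list ends with a reaction energy that comes to -62.6 kcal/mol in electronic energy between the minima at the two ends of the path at ωB97M-V/def2-TZVP//B3LYP-D3(BJ)/def2-SVP in the gas phase.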